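As drawn, a boron atom with two methoxy groups sits on a methylene carbon next to a triple bond, a pyridine ring sits on the other carbon of that triple bond, and formaldehyde stands as the second molecule on the left: `CO[B:1](OC)[CH2:3][C:7]#[C:2]c1ccccn1.[CH2:5]=[O:9]>>CO[B:1](OC)[O:9][CH2:5][C:2](c1ccccn1)=[C:7]=[CH2:3]`. The step drawn here, read from left to right, is a propargylboration of an aldehyde, in which the far end of the triple bond takes the carbonyl carbon over a ring of six.

In the boron compound `CO[B:1]([CH2:3][C:7]#[C:2]c1ccccn1)OC`, B1 has three neighbours: the two methoxy oxygen atoms and C3. C3 carries two hydrogens and is joined to C7, which bears no group of its own and is tied to C2 by the triple bond. The pyridine ring is attached to C2 through the ring carbon next to the ring nitrogen. In formaldehyde, `[CH2:5]=[O:9]`, the carbonyl carbon C5 carries two hydrogens and is double-bonded to O9.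

The right side holds a single molecule, `[CH2:3]=[C:7]=[C:2]([CH2:5][O:9][B:1](OC)OC)c1ccccn1`, an allene that also contains the boron atom. C2-C5 is a new bond, B1-O9 is a new bond, and C3-B1 is lost. B1 passes from C3 to O9 and has three oxygen atoms as neighbours. C2-C7, triple on the left, is double on the right. C7-C3 rises to a double bond, and O9-C5 drops to a single bond. C3 is the open methylene end of the allene and C7 its middle carbon. C2, the other end, carries the pyridine ring and C5, and C5 links C2 to O9.

By reaction energy is meant the difference between the separate, relaxed molecules of the two sides; all energies are electronic energies in the gas phase; the two levels differ in how the energy is computed, not in the structures: the geometries are those of B3LYP-D3(BJ)/def2-SVP. For this step the calculation gives a reaction energy of -47.9 kcal/mol at B3LYP/def2-SVP and of -52.9 kcal/mol at B3LYP-D3(BJ)/def2-SVP; that is a shift of -5.0 kcal/mol. Over 34 counted steps of this class, the median shift is -5.1 kcal/mol and eight of ten fall between -6.5 kcal/mol and -4.4 kcal/mol; this step is among those counted and lies inside that span. As to a further step of the class, its reaction energy at B3LYP/def2-SVP less 5.1 kcal/mol stands for the one at B3LYP-D3(BJ)/def2-SVP, give or take 1.4 kcal/mol (how far that span reaches from its median); it is the shift's spread that the margin measures: how near either level comes to the true value is another matter. On this step: -47.9 kcal/mol less 5.1 kcal/mol gives -53.0 kcal/mol; at B3LYP-D3(BJ)/def2-SVP the calculation gives -52.9 kcal/mol, a gap of 0.1 kcal/mol, inside the margin.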